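On seeing `O=[S:4]1(=O)[CH2:6][C:7](c2cccnc2)=[C:3](C(F)(F)F)[CH2:5]1>>O=[S:4]=O.FC(F)(F)[C:3]([C:7](c1cccnc1)=[CH2:6])=[CH2:5]`, the forecaster thought of a ring that opens and sets its sulfur dioxide free in one concerted event. As drawn, from left to right, this step is a cheletropic loss of sulfur dioxide from a 3-sulfolene to a diene. The ring of the reactant has five atoms. S4 is bonded to C5 and C6, C6 is bonded to C7, C5 is bonded to C3, and a double bond joins C3 and C7. The pyridyl group sits on C7 and the trifluoromethyl group on C3, while S4 carries its two oxygen atoms. C6-S4 and C5-S4 are the two bonds that break. In the drawn product, C6-C7 rises to a double bond, C3-C5 rises to a double bond, and C7-C3 drops to a single bond.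

The forecaster pictured the electrons of the C3-C7 double bond sliding outward toward C5 and C6. The forecaster judged the carbon-sulfur bonds to be fairly strong, which should make the opening cost real energy. Release of the very stable small molecule should drive the step. The conjugation gained with the pyridyl group in the diene should lower the barrier a little. On these considerations the forecaster judged the barrier to be within reach. The forecaster reasoned that the substituents on the central alkene carbons would act only indirectly. The forecaster mistakenly thought that the pyridyl group on C7 should delocalize allylic character developing at C6, but C7 is the middle carbon of that allyl unit, so this character spreads to C3 and not into the pyridyl group. The trifluoromethyl group on C3 should slightly retard the stretching of C5-S4. The forecaster concluded that C6-S4 would be somewhat longer than C5-S4 at the transition state. Both bonds should be loosened at that point, while the diene would not yet be formed. It reasoned that such a transition state would lie about midway.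

The energies come next. Energies are given in electronic energy at ωB97M-V/def2-TZVP//B3LYP-D3(BJ)/def2-SVP in the gas phase, unless something else is named, and a barrier is counted from the reactant at its lowest located minimum. For the passage over the saddle point, the calculation gives a barrier of 34.3 kcal/mol in electronic energy above the reactant at its lowest located minimum at ωB97M-V/def2-TZVP//B3LYP-D3(BJ)/def2-SVP in the gas phase. The blind forecast of 31.0 kcal/mol for the barrier in electronic energy above the reactant at its lowest located minimum at ωB97M-V/def2-TZVP//B3LYP-D3(BJ)/def2-SVP in the gas phase was 3.3 kcal/mol too low. Between the reactant and the products stands a 16.1 kcal/mol reaction energy in electronic energy between the separate, relaxed molecules of the two sides at ωB97M-V/def2-TZVP//B3LYP-D3(BJ)/def2-SVP in the gas phase.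

Now the geometry. In the optimised reactant, the ring holds a C6-S4 distance of 1.83 Å at the reactant end of the path and a C5-S4 distance of 1.83 Å. The computed saddle point has a C6-S4 distance of 2.19 Å at the transition state. The forecast of 2.46 Å for C6-S4 was 0.27 Å too long. The other breaking bond comes out with a C5-S4 distance of 2.43 Å. The forecast of 2.36 Å for C5-S4 was 0.07 Å too short, which counts as a hit. C5-S4 at the transition state, 2.43 Å, is longer than C6-S4, 2.19 Å. The forecast that C6-S4 would be the longer bond does not hold.

Charges and bond orders come next. Charges are IAO charges and bond orders are Wiberg bond orders in the IAO basis, at B3LYP-D3(BJ)/def2-SVP. S4 holds 1.93 e on S4 at the reactant end of the path and 1.53 e on S4 at the transition state. C6 has -0.44 e on C6 at the reactant end of the path and -0.34 e on C6 at the transition state. C5 has -0.45 e on C5 at the reactant end of the path and -0.30 e on C5 at the transition state. Among the bonds to sulfur, the bond order of C6-S4 at the transition state, 0.41, is larger than that of C5-S4, 0.29. The carbon frame carries a C6-C7 bond order of 1.32 at the transition state, a C3-C5 bond order of 1.42 and a C7-C3 bond order of 1.39.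

How far has the step come at the saddle point? The path runs in one stage. C6-S4 has made 47% of its change in bond order at the transition state, and C5-S4 has made 61% of its change in bond order. The two breaking bonds have made 54% of their change in bond order on average. The blind forecast that the transition state would be central holds: the transition state is central.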